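Start with what sits on the reacting atoms in this drawing: `C[Se@@:1](=[O:4])[CH2:9][CH2:7]c1ccoc1>>C[Se:1][OH:4].c1cc([CH:7]=[CH2:9])co1`. The step drawn here, read from left to right, is a selenoxide syn elimination. What do you see on the left? One molecule, `C[Se@@:1](=[O:4])[CH2:9][CH2:7]c1ccoc1`. Its selenium, Se1, carries a methyl group and the oxygen O4, drawn with a double bond, and it is joined to C9, the methylene carbon at one end of a two-carbon chain. Se1 is also drawn as a stereocentre. The other chain carbon, C7, bears the hydrogen H7 and a furan ring, attached through a ring carbon that has no bond to the ring oxygen. And on the right? Two molecules. One is `C[Se:1][OH:4]`, a small molecule with a methyl group and a hydroxyl group on selenium. The other is `[CH2:9]=[CH:7]c1ccoc1`, a furan ring with a vinyl group made up of C7 and C9. Which bonds are new, and which are gone? H7-O4 forms, so the hydrogen from the chain ends up on the oxygen. H7-C7 breaks. C9-Se1 breaks, and this is the bond that parts the two product molecules. The selenium-oxygen link, drawn double on the left, is drawn single on the right. C7-C9 rises to a double bond. Both reaction energies are differences between the separate, relaxed molecules of the two sides, product side less reactant side; energies, geometries and harmonic frequencies alike come from B3LYP-D3(BJ)/def2-SVP, gas phase; throughout this class one molecule becomes two; each species counts as an ideal gas at 1 atm, 298.15 K. This step's reaction energy is 0.8 kcal/mol in electronic energy and -13.9 kcal/mol in free energy: a correction of -14.7 kcal/mol. One molecule ends as two, so vibration has turned into free motion: the entropy term alone comes to -13.0 kcal/mol; the rest of the correction, -1.7 kcal/mol, is zero-point energy and thermal enthalpy. Whatever the class, over 8,144 computed steps in which one molecule becomes two, the largest with 24 non-hydrogen atoms, the middle one of the corrections is -15.1 kcal/mol; four in five stay between -17.1 kcal/mol and -13.3 kcal/mol; without a class to go by, the estimate is the electronic reaction energy less 15.1 kcal/mol, give or take 2.0 kcal/mol. The margin is too narrow for some kinds of splitting, though, which take off about 18 kcal/mol. In this class by itself 106 steps are counted: a median correction of -15.1 kcal/mol, with four in five from -16.4 kcal/mol to -14.1 kcal/mol; this step's own correction lies inside that range. With the class known, take 15.1 kcal/mol off a further step's electronic reaction energy to get the one in free energy, with a margin of 1.3 kcal/mol, as far as that range reaches from the median; neither margin says how accurate a reaction energy is at this level: each measures the spread of the correction. This step by the coarser rule: -14.3 kcal/mol, against -13.9 kcal/mol from the calculation, a gap of 0.4 kcal/mol, inside that rule's margin of 2.0 kcal/mol. With the class's median instead, 0.8 kcal/mol less 15.1 kcal/mol makes -14.3 kcal/mol, 0.4 kcal/mol away from the computed -13.9 kcal/mol, inside the class's margin of 1.3 kcal/mol; the two estimates are equally close.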